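I start at the reactant end, with every bond still as drawn. The molecule is `C[C:9](=[O:4])[NH:2][CH:8](C)[C:1](C)=O`. I read off the connections. C9 is the amide carbonyl carbon. It carries a methyl group and the oxygen O4, and it is bonded to N2. N2 carries a hydrogen and is bonded to C8. C8 carries a methyl group and is bonded to C1. C1 is the ketone carbon, with its own methyl group and its own oxygen.

Now the product, `C[C:9](/[O+:4]=[C:1](/C)[O-])=[NH+:2]/[CH-:8]C`. I compare atom by atom. C1 is no longer attached to C8. It now hangs on O4. So C1-O4 forms and C8-C1 breaks. The acetyl group moves from carbon to the amide oxygen. As drawn, C8 bears a negative formal charge and N2 a positive one, O4 is positive and the oxygen on C1 is negative.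

I count the atoms involved: C1, O4, C9, N2, C8. They make a ring of five atoms at the transition state.

My questions are these. How does the path run, in one go or in parts? Where on it does the transition state lie? At which points do the two bonds reach the middle of their change? How high is the barrier?

Conventions, once each. For the energies, the level is B3LYP-D3(BJ)/def2-SVP in the gas phase and the energies are given in electronic energy, unless something else is named; a barrier is counted from the minimum at the reactant end of the path. For the bonds, the bond orders are of Wiberg's kind, in the IAO basis.

On the overall course, the calculation gives that the path has a single stage.

I walk along it and watch two things: the distance from O4 to C1, and the link between C8 and C1. The calculation gives that 25% into the stretch of the path in which the bonds change, the electronic energy at B3LYP-D3(BJ)/def2-SVP in the gas phase stands at 26.9 kcal/mol above the minimum at the reactant end of the path; C1-O4 is 2.07 Å long (bond order 0.16), C8-C1 is 1.80 Å long (0.80).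

Next I ask for the midpoint of each bond. By the calculation, C1-O4 reaches half of its change at 63% of the stretch of the path in which the bonds change. Likewise, C8-C1 reaches half of its change at 63% of that stretch.

Now the top. According to the calculation, the transition state comes at 83% of that stretch. In its own terms, judged by how far the bond changes have come, the transition state is late.

How high is that top? The calculation gives a barrier of 61.6 kcal/mol in electronic energy above the minimum at the reactant end of the path at B3LYP-D3(BJ)/def2-SVP in the gas phase. A second level on the same geometry gives a barrier of 68.1 kcal/mol in electronic energy above the minimum at the reactant end of the path at ωB97M-V/def2-TZVP//B3LYP-D3(BJ)/def2-SVP in the gas phase.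

One look remains, at the product end of the stretch, with the same two distances in view. There the calculation gives that 99% into the stretch of the path in which the bonds change, the electronic energy at B3LYP-D3(BJ)/def2-SVP in the gas phase stands at 59.1 kcal/mol above the minimum at the reactant end of the path; C1-O4 is 1.41 Å long (bond order 0.94), C8-C1 is 2.75 Å long (0.04).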